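The three-atom chain `[CH:7]#[N+:6][S-:5]` ends in S5, which carries the formal negative charge, and in C7, which bears one hydrogen, with the positively charged N6 between them. The alkene `C[C:3](C)=[CH:8]c1cccnc1` has two methyl groups on C3 and, across the double bond, a hydrogen and a pyridyl ring on C8. Two new bonds must join the ends of the chain to the two alkene carbons, and two orientations are open. On the methyl-bearing carbon at sulfur path, C7-C8 forms and S5-C3 forms: `[CH:7]#[N+:6][S-:5].C[C:3](C)=[CH:8]c1cccnc1>>C[C:3]1(C)[S:5][N:6]=[CH:7][C@@H:8]1c1cccnc1`. On the methyl-bearing carbon at carbon path, C7-C3 forms and S5-C8 forms: `[CH:7]#[N+:6][S-:5].C[C:3](C)=[CH:8]c1cccnc1>>C[C:3]1(C)[CH:7]=[N:6][S:5][C@@H:8]1c1cccnc1`. In both, C3-C8 drops to a single bond and N6-C7 drops to a double bond. The two products, `CC1(C)SN=C[C@@H]1c1cccnc1` and `CC1(C)C=NS[C@@H]1c1cccnc1`, each contain a five-membered ring of sulfur, nitrogen and three carbons, and they differ only in which end of the chain went to which alkene carbon.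

The forecaster reasoned that the pyridyl ring would act as an acceptor and the two methyl groups as donors. It reasoned that the largest coefficient of the unoccupied alkene orbital would sit on C3. The forecaster thought that the chain would react mainly through an occupied orbital weighted on sulfur. The forecaster judged that pairing S5 with C3 and C7 with C8 would be the favoured orbital match. Positive or radical character left on C8 should be carried by the pyridyl ring. The reverse pairing would put that character on the carbon with the two methyl groups. Sulfur was thought to stay far from C3 at the saddle point and to tolerate the two methyl groups there. C7 should form a shorter bond and would be better placed against C8. The forecaster expected that the methyl-bearing carbon at sulfur path would have the lower barrier, and it judged that the margin would be typical of regiochemical splits.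

Throughout, energies are given in electronic energy at ωB97M-V/def2-TZVP//B3LYP-D3(BJ)/def2-SVP in the gas phase, unless something else is named, and a barrier is counted from the separated molecules. The blind forecast that the methyl-bearing carbon at sulfur path would have the lower barrier holds: the barrier in electronic energy above the separated molecules at ωB97M-V/def2-TZVP//B3LYP-D3(BJ)/def2-SVP in the gas phase on the methyl-bearing carbon at carbon path, 12.0 kcal/mol, is higher than that on the methyl-bearing carbon at sulfur path, 10.0 kcal/mol. As for the margin, the blind forecast of 3.0 kcal/mol for the gap by which the methyl-bearing carbon at sulfur path would lie below the other, both barriers taken in electronic energy above the separated molecules at ωB97M-V/def2-TZVP//B3LYP-D3(BJ)/def2-SVP in the gas phase, came out 1.0 kcal/mol too large, which counts as a hit. In the calculation, the barrier in electronic energy above the separated molecules at ωB97M-V/def2-TZVP//B3LYP-D3(BJ)/def2-SVP in the gas phase of the methyl-bearing carbon at carbon path lies 2.0 kcal/mol above that of the methyl-bearing carbon at sulfur path, and the methyl-bearing carbon at sulfur path is favoured over the methyl-bearing carbon at carbon path, of the paths computed.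

The optimised structures have lengths of 2.20 Å for C7-C8 and 2.86 Å for S5-C3 at the transition state of the methyl-bearing carbon at sulfur path, beside lengths of 2.19 Å for C7-C3 and 2.95 Å for S5-C8 at the transition state of the methyl-bearing carbon at carbon path. For the progress of the new bonds, the bond orders are of Wiberg's kind, in the IAO basis, at B3LYP-D3(BJ)/def2-SVP. C7-C8 has covered 30% of the way to its product bond order at the transition state of the methyl-bearing carbon at sulfur path, and S5-C3 has covered 24% of the way to its product bond order. C7-C3 has covered 30% of the way to its product bond order at the transition state of the methyl-bearing carbon at carbon path, and S5-C8 has covered 21% of the way to its product bond order. The transition state is early in both paths. For the two ring products, the reaction energy in electronic energy between the separate, relaxed molecules of the two sides at ωB97M-V/def2-TZVP//B3LYP-D3(BJ)/def2-SVP in the gas phase on the methyl-bearing carbon at sulfur path, -51.8 kcal/mol, and that on the methyl-bearing carbon at carbon path, -51.4 kcal/mol, are about the same. Finally, the two saddle points come to a barrier on the methyl-bearing carbon at sulfur path of 5.2 kcal/mol in electronic energy above the separated molecules at B3LYP-D3(BJ)/def2-SVP in the gas phase and a barrier on the methyl-bearing carbon at carbon path of 6.2 kcal/mol in electronic energy above the separated molecules at B3LYP-D3(BJ)/def2-SVP in the gas phase.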